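Let us start with what the drawing itself tells us. One partner is `CS[CH:2]=[C:9]=O`: C2 carries a hydrogen and the methylthio group, and C9 is the middle carbon of the cumulated unit, double-bonded to C2 on one side and to oxygen on the other. The other partner is `C1C[CH:3]=[CH:1]O1`, a five-membered ring with one oxygen in it. C1 is bonded directly to that ring oxygen, and C3 is bonded to a ring methylene group. The product is `CS[C@@H:2]1[C:9](=O)[C@H:1]2OCC[C@@H:3]12`. In it C2-C3 forms and C9-C1 forms, so a four-membered ring with a carbonyl group at C9 is closed onto the oxygen ring. C2-C9 drops to a single bond, and C1-C3 drops to a single bond.

What would one expect from these structures alone? The forecaster reasoned that C9 is the strongly electrophilic carbon of its partner and that the alkene would be drawn there at the start. It therefore expected C9-C1 to change before C2-C3, with C2 swinging toward C3 only past the saddle point. The forecaster pictured a path with a single transition state that would nevertheless run in two stages. The forecaster judged that the ring oxygen would push electron density toward C3, so that joining C1 to C9 should leave the developing charge without its usual support. It thought that this pairing should cost energy, while the sulfur on C2 and the reactivity of the cumulated partner should give some of it back. The forecaster concluded that the transition state would be central, since it expected the saddle point to find the two closures at unlike stages.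

Now we walk the path. Two conventions before anything else: the bond orders are of Wiberg's kind, in the IAO basis, and unless something else is named, an energy here is an electronic energy at B3LYP-D3(BJ)/def2-SVP in the gas phase, and a barrier is counted from the complex of the two partners.

We look at the two carbon-carbon contacts in the middle of the stretch: 50% into the stretch of the path in which the bonds change, the electronic energy at B3LYP-D3(BJ)/def2-SVP in the gas phase stands at 22.5 kcal/mol above the complex of the two partners; C2-C3 is 2.60 Å long (bond order 0.34), C9-C1 is 1.59 Å long (0.80). What remains to be watched from there is the distance between C2 and C3. At the product end of the stretch we find this: 99% into that stretch the energy stands at 3.0 kcal/mol; C2-C3 is 1.75 Å long (bond order 0.85), C9-C1 is 1.52 Å long (0.92).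

Regarding the sequence of the two closures, the blind forecast that C9-C1 would change before C2-C3 along the path holds: along the path C2-C3 lags behind C9-C1. The forecast that the path would run in two stages does not hold: the path runs in one stage. As to where the saddle point sits, the forecast that the transition state would be central holds: judged by how far the bond changes have come, the transition state is central.

How high is the top of the climb? The calculation gives a barrier of 24.2 kcal/mol in electronic energy above the complex of the two partners at B3LYP-D3(BJ)/def2-SVP in the gas phase. Single points on the same geometries yield a barrier of 30.4 kcal/mol in electronic energy above the complex of the two partners at ωB97M-V/def2-TZVP//B3LYP-D3(BJ)/def2-SVP in the gas phase. On the height, the blind forecast of 20.0 kcal/mol for the barrier in electronic energy above the complex of the two partners at B3LYP-D3(BJ)/def2-SVP in the gas phase was 4.2 kcal/mol too low.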